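Student: How much does the barrier of this double hydrogen transfer between `O=[CH:5][OH:7]` and `[O:8]=[C:9](O)O` depend on the level of theory?

Tutor: Let us begin with the drawn structures. In `O=[CH:5][OH:7]`, C5 carries H5, a doubly bonded oxygen and O7, and O7 carries H7. In `[O:8]=[C:9](O)O`, C9 carries two hydroxyl groups and the doubly bonded O8. On the way to `O=[C:5]=[O:7]` and `O[CH:9](O)[OH:8]`, H5 passes from carbon to carbon and H7 passes from oxygen to oxygen. Two bonds form, C9-H5 and H7-O8, and two break, C5-H5 and O7-H7. C5-O7 rises to a double bond, and C9-O8 drops to a single bond. At the transition state the reacting atoms form a ring of six atoms: C5, H5, C9, O8, H7 and O7.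

The saddle point and the minima on both sides were optimised at B3LYP-D3(BJ)/def2-SVP, in the gas phase, and each other level is a single point on those geometries. That leaves questions open. How high is the barrier at the level of the geometries? What is the reaction energy there? And what do the other levels give for each?

Barriers are counted from the separated molecules; unless something else is named they are given in electronic energy, in the gas phase, at B3LYP-D3(BJ)/def2-SVP. For this step the calculation finds a barrier of 34.9 kcal/mol in electronic energy above the separated molecules at B3LYP-D3(BJ)/def2-SVP in the gas phase. It comes with a reaction energy of 2.9 kcal/mol in electronic energy between the separate, relaxed molecules of the two sides at B3LYP-D3(BJ)/def2-SVP in the gas phase.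

Next comes B3LYP/def2-SVP, the same basis set with the dispersion term left out. These single points yield a barrier of 38.2 kcal/mol in electronic energy above the separated molecules at B3LYP/def2-SVP//B3LYP-D3(BJ)/def2-SVP in the gas phase. Alongside it stands a reaction energy of 3.1 kcal/mol in electronic energy between the separate, relaxed molecules of the two sides at B3LYP/def2-SVP//B3LYP-D3(BJ)/def2-SVP in the gas phase. What does the dispersion term itself do to the barrier? At B3LYP-D3(BJ)/def2-SVP, in electronic energy, the D3(BJ) dispersion term lowers the barrier, counted from the separated molecules, by 3.3 kcal/mol.

One level remains, with a different functional and a different basis set. Its single points yield a barrier of 44.5 kcal/mol in electronic energy above the separated molecules at ωB97M-V/def2-TZVP//B3LYP-D3(BJ)/def2-SVP in the gas phase. The companion figure is a reaction energy of 0.3 kcal/mol in electronic energy between the separate, relaxed molecules of the two sides at ωB97M-V/def2-TZVP//B3LYP-D3(BJ)/def2-SVP in the gas phase. And the shift against the level of the geometries? Going from B3LYP-D3(BJ)/def2-SVP to ωB97M-V/def2-TZVP//B3LYP-D3(BJ)/def2-SVP, in electronic energy in the gas phase, raises the barrier, counted from the separated molecules, by 9.7 kcal/mol.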